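Here is today's reaction: `[H]/[N:4]=[C:1](\C)N.CN[CH2:5][NH2:6]>>[H]/[N:6]=[CH:5]/NC.C[CH:1](N)[NH2:4]`. Look first at what sits on the reacting atoms. You see C1 carrying a methyl group and an amino group, with a double bond to N4, and N4 carries one hydrogen. On the other partner, C5 carries H5 and a second hydrogen, and it stands between two nitrogens: the one bearing the methyl group, and N6. N6 holds H6 and one further hydrogen.

Which bonds must change when you compare the two sides? C1-H5 forms and N4-H6 forms, while H5-C5 breaks and H6-N6 breaks. C5-N6 rises to a double bond and C1-N4 drops to a single bond. Count C1, H5, C5, N6, H6 and N4: at the transition state these reacting atoms form a ring of six atoms.

What would someone with only these drawings say? The forecaster pictured H5 moving from C5 to C1 as a hydride-like hydrogen and H6 moving from N6 to N4 as a proton. The forecaster concluded that the path would run through a single transition state with no intermediate plateau. The forecaster reasoned that both sides hold partners of the same kind, so the step should be close to thermoneutral and the transition state should sit roughly midway. The forecaster argued that both carbons would have to become partially trigonal at once; it guessed a barrier from that. The forecaster thought that moving a proton between two nitrogens would be easier than moving a hydride between two carbons, so H6-N6 should loosen first and C1-H5 should form later.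

Now follow the path. What follows is electronic energy at B3LYP-D3(BJ)/def2-SVP in the gas phase wherever nothing else is named, with each barrier counted from the complex of the two partners. Bond orders are Wiberg bond orders in the IAO basis. Begin with the two forming bonds, C1-H5 and N4-H6, and the two breaking ones, H5-C5 and H6-N6: 2% into the stretch of the path in which the bonds change, the electronic energy at B3LYP-D3(BJ)/def2-SVP in the gas phase stands at 24.7 kcal/mol above the complex of the two partners; C1-H5 is 1.88 Å long (bond order 0.05), N4-H6 is 1.69 Å long (0.12), H5-C5 is 1.12 Å long (0.88), H6-N6 is 1.04 Å long (0.80).

Where does the transition state lie? The transition state lies at 44% of the stretch of the path in which the bonds change. Look again at the same four bonds, C1-H5, N4-H6, H5-C5 and H6-N6: 44% into the stretch of the path in which the bonds change, the electronic energy at B3LYP-D3(BJ)/def2-SVP in the gas phase stands at 48.5 kcal/mol above the complex of the two partners; C1-H5 is 1.44 Å long (bond order 0.40), N4-H6 is 1.24 Å long (0.51), H5-C5 is 1.35 Å long (0.51), H6-N6 is 1.34 Å long (0.41). At 44% of that stretch the path is not yet at its end: the energy there lies 43.9 kcal/mol above the minimum at the product end of the path. The step comes with a 4.6 kcal/mol reaction energy in electronic energy between the minima at the two ends of the path at B3LYP-D3(BJ)/def2-SVP in the gas phase.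

How high is the climb? The computed profile has a 48.5 kcal/mol barrier in electronic energy above the complex of the two partners at B3LYP-D3(BJ)/def2-SVP in the gas phase. Next to it stands a 54.7 kcal/mol barrier in electronic energy above the complex of the two partners at ωB97M-V/def2-TZVP//B3LYP-D3(BJ)/def2-SVP in the gas phase. The blind forecast of 31.0 kcal/mol for the barrier in electronic energy above the complex of the two partners at B3LYP-D3(BJ)/def2-SVP in the gas phase lies 17.5 kcal/mol under the calculated value.

Now the place of the summit on the path: the blind forecast that the transition state would be central holds: judged by how far the bond changes have come, the transition state is central. The forecast that the path would run in one stage holds: the path runs in one stage.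

Do the bonds change together or one after the other? Along the path N4-H6 and C1-H5 change together. The blind forecast that H6-N6 would change before C1-H5 along the path has the numbers leaning for it: they put H6-N6 ahead at the transition state, though not by enough on every measure for a firm call.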